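At what point of its path does the saddle point of the step `CC[C:1](=[CH2:7])[CH:5]=[O:6].C[C:2]1=[CH:4]C1>>CC[C:1]1=[CH:5][O:6][C@@H:4]2C[C@:2]2(C)[CH2:7]1` lie, and where does that place this step among the others of its class? Two bonds have to be made, C7-C2 and O6-C4. In the same step C7-C1 drops to a single bond, C5-O6 drops to a single bond, C2-C4 drops to a single bond, and C1-C5 rises to a double bond. No pair of atoms drawn as bonded on the left is parted on the right. The two molecules are `C=C(C=O)CC` and `CC1=CC1`, and the product is `CCC1=CO[C@@H]2C[C@]2(C)C1`. The step drawn here, read from left to right, is a hetero-Diels-Alder reaction of a heterodiene with an alkene.

In the heterodiene the atoms in play run C7, C1, C5, O6. C7 is a methylene end, double-bonded to C1. C1 carries an ethyl group and is joined by a single bond to C5. C5 is the carbon of an aldehyde group: it carries one hydrogen and is double-bonded to O6. The alkene is a cyclopropene. C2 and C4 are two of its three ring atoms, double-bonded to each other, and a methylene carbon bridges them. C2 carries a methyl group, and C4 carries one hydrogen.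

Among the reacting atoms, C1 bears the ethyl group and C2 the methyl group. C7 bears two hydrogens, C4 and C5 bear one each, and O6 bears none. The new bond C7-C2 joins the methylene end of the heterodiene to the alkene carbon with the methyl group. The new bond O6-C4 joins the aldehyde oxygen to the alkene carbon with the hydrogen. At the saddle point the reacting atoms C7, C1, C5, O6, C4 and C2 form a ring of six atoms.

In the product C1, C5, O6, C4, C2 and C7 make up a six-membered ring, with C1-C5 as its double bond and O6 as its one heteroatom. The ethyl group stays on C1, and the former aldehyde hydrogen stays on C5. The three-membered ring remains in the product: it now shares the single bond C2-C4 with the six-membered ring. C2 is bonded to four carbons, one of them the methyl carbon, and C4 keeps its hydrogen and is bonded to O6. Both atoms are drawn as stereocentres.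

At B3LYP-D3(BJ)/def2-SVP in the gas phase: electronic energies, counted from the complex of the two partners; a bond's progress is the share made of its change in Wiberg bond order between the path's two ends. The step has a barrier of 12.6 kcal/mol and a reaction energy of -49.8 kcal/mol. At the saddle point C7-C2 measures 2.16 Å (bond order 0.36) and O6-C4 measures 2.24 Å (bond order 0.23). On the mean the two forming bonds have come 29% of their way at the saddle point; the 153 steps of its class computed alike show a median of 36%, eight of ten between 28% and 42%: this step lies at the lower edge of that span, within a point of its end. These steps split at their median reaction energy, -28.7 kcal/mol: the more downhill half has its saddle points at a median of 32%, the other half at 39%: in this class the bonds have come less far at the saddle points of the more downhill steps; this step is of the more downhill half. Beside two other classes computed alike, from the most downhill on, each with its median reaction energy and the median of how far the bonds have come at its saddle points: 292 steps of the kind a 1,3-dipolar cycloaddition of a nitrile imine to an alkene: -56.1 kcal/mol, 23%; this step's own class, 153 steps: -28.7 kcal/mol, 36%; 125 steps of the kind a retro-Diels-Alder loss of an alkene from a bicyclooctadiene to an arene: -4.9 kcal/mol, 51%. In 67 of every 100 steps of this step's class the bond that stands in C7-C2's place is further along at the saddle point than the one in O6-C4's, in 0 the other way round; in 33 the two are level or no call can be made; for this step no call can be made. A next step of this step's class has 8 points to allow for around the class's median: eight of ten or more of its steps keep within that; less far the more downhill that next step is.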